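Bonds to make, reading `C[C:4](=[O:7])[CH:8]=[C:9]=[O:2].C[C:10](c1cccc(C(F)(F)F)c1)=[O:5]>>C[C:4]1=[CH:8][C:9](=[O:2])[O:5][C@:10](C)(c2cccc(C(F)(F)F)c2)[O:7]1`: O7-C10 and C9-O5 are the two new single bonds, and neither partner loses an atom, so nothing breaks outright; everything else is a change of bond order.

As drawn, from left to right, this step is a [4+2] cycloaddition of an alpha-oxoketene with a carbonyl compound to a 1,3-dioxin-4-one.

The left partner, `C[C:4](=[O:7])[CH:8]=[C:9]=[O:2]`, is a short open chain. C4 carries a methyl group and is double-bonded to O7. A single bond joins C4 to C8, and C8 carries one hydrogen. C8 is double-bonded to C9, and C9 is double-bonded to O2, which makes C8, C9 and O2 the ketene end of the molecule. The other partner, `C[C:10](=[O:5])c1cccc(C(F)(F)F)c1`, is a ketone. Its carbonyl carbon C10 carries a methyl group and a phenyl ring, and O5 is the carbonyl oxygen. The phenyl ring has a trifluoromethyl group meta to C10.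

O7, the oxygen on C4, is the atom that bonds to C10 in O7-C10. O5 bonds to the ketene carbon C9 in C9-O5. O7-C4 drops to a single bond. C10-O5 drops to a single bond, and so does C8-C9. C4-C8 rises to a double bond.

The product has a new six-membered ring of C4, C8, C9, O5, C10 and O7. C10 now bears the methyl group, the aryl ring, O5 and O7, and it is a stereocentre, drawn as one configuration. C9 is a ring carbonyl carbon with O2 on it.

Gas phase, electronic energies, barriers from the complex of the two partners; the geometries come from B3LYP-D3(BJ)/def2-SVP. Counted from the separated molecules this step's barrier at M06-2X/def2-TZVP is 5.7 kcal/mol: the two first bind to a complex 6.9 kcal/mol below them, and it is from that complex that the climb to the saddle point starts; so the barriers here count from it. Between M06-2X/def2-TZVP and ωB97M-V/def2-TZVP this step's barrier moves by -1.0 kcal/mol: from 12.6 kcal/mol to 11.6 kcal/mol. In its class, 248 steps computed alike, the same change comes to -1.1 kcal/mol in the median and to between -1.5 kcal/mol and -0.7 kcal/mol in eight of ten: this step lies inside that span. Add the class's median to a barrier at M06-2X/def2-TZVP: in eight of ten or more of these steps the sum lay within 0.4 kcal/mol of the barrier at ωB97M-V/def2-TZVP; on a next step of the class allow for as much. This step's own sum, 11.5 kcal/mol, misses its barrier at ωB97M-V/def2-TZVP by 0.1 kcal/mol: within the allowance; without the median added the miss is 1.0 kcal/mol; this step is one of the 248 steps counted.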